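`CO[C:5](C[O:8][C:7](=O)O)=[CH2:3]`

Which bonds have to be made and broken between C3, C5, C7 and O8 in `CO[C:5](C[O:8][C:7](=O)O)=[CH2:3]>>CO[C:5]1([CH2:3][C:7](=O)O)C[O:8]1`?

The steps classed with this one are steps that start from one molecule, taken from a public data set and computed anew; they share one pattern of bonds with it: a carbon-carbon bond forms, a carbon-oxygen bond forms, a carbon-oxygen bond breaks and a carbon-carbon double bond becomes a single bond.

In the steps of one class the same bonds change and the same ones share an atom; the members have at most 10 non-hydrogen atoms.

The bonds to make are C7-C3 and C5-O8, and the bond to break is C7-O8. C5-C3 drops to a single bond. At the saddle point C3, C5, O8 and C7 form a ring of four atoms.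

What does the starting molecule offer at these atoms? It is an open chain, an enol ether and a carbonate monoester in one molecule. C3 is the methylene end of the double bond and bears two hydrogens. C5, the other end, bears a methoxy group and a second methylene group. That methylene group links C5 to O8. O8 is the ester oxygen of the carbonate, bonded to C7, and C7 also bears a carbonyl oxygen and a hydroxyl group.

What is new in the product? A three-membered ring, an oxirane, closes from C5, O8 and the methylene carbon between them. C5 is now a ring carbon with a methoxy group and a side chain through C3. C3 is a methylene group between C5 and C7, and C7 is the carbon of a carboxylic acid group.

The two barriers are taken from the minimum at the reactant end of the path; one level serves throughout, B3LYP-D3(BJ)/def2-SVP in the gas phase, for geometries and harmonic frequencies too; in this class one molecule passes through the saddle point.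

Zero-point energy is what a molecule's vibrations keep at absolute zero; a barrier takes in its change from starting point to saddle point.

In electronic energy the barrier is 59.5 kcal/mol, with zero-point energy 57.8 kcal/mol: this step's correction comes to -1.7 kcal/mol.

The class is counted over 120 steps: their median correction is -2.5 kcal/mol, and four in five of them fall between -3.4 kcal/mol and -1.7 kcal/mol; the step told here lies at the upper end of that range.

An estimate for a further step of the class: its electronic barrier with 2.5 kcal/mol taken off, give or take 0.9 kcal/mol; at least four counted steps in five bear that out.

The rule's answer for this step is 57.0 kcal/mol, the calculated barrier 57.8 kcal/mol; they part by 0.8 kcal/mol: inside the margin.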